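The bonds to make can be read off `Cc1ccc([N:1]=[N+:6]=[N-:2])cc1.Br[C:5]#[CH:4]>>Cc1ccc(-[n:1]2[n:6][n:2][cH:4][c:5]2Br)cc1`: N1-C5 and N2-C4 form, and no bond is drawn as breaking. The step drawn here, read from left to right, is a 1,3-dipolar cycloaddition of an azide to an alkyne. Partner A is `Cc1ccc([N:1]=[N+:6]=[N-:2])cc1`, which bears N1, N2 and N6, and partner B is `[CH:4]#[C:5]Br`, which bears C4 and C5.

What sits on the reacting atoms? N1 carries a benzene ring with a methyl group at the opposite corner. N6 stands between N1 and N2 and bears the formal positive charge, while N2 bears the formal negative one. On the other partner, C5 carries bromine and C4 carries hydrogen. The product holds a new ring of five atoms, and in that ring the carbon with the bromine is bonded to the nitrogen with the benzene ring.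

Which partner's filled orbital lies closer to the other's empty one? The two pairings come out as a gap of 6.2 eV from the HOMO of partner A to the LUMO of partner B at B3LYP-D3(BJ)/def2-SVP and a gap of 6.4 eV from the HOMO of partner B to the LUMO of partner A at B3LYP-D3(BJ)/def2-SVP.

How long are the new bonds at the saddle point? There the reacting atoms form a ring of five atoms, with 2.25 Å for N1-C5 and 2.15 Å for N2-C4 at the transition state. The optimised product has an N1-C5 distance of 1.37 Å at the product end of the path and an N2-C4 distance of 1.36 Å.

How far has each new bond come? The bond orders are of Wiberg's kind, in the IAO basis and the charges are IAO charges, at B3LYP-D3(BJ)/def2-SVP. The saddle point has N1-C5 with a bond order of 0.24 at the transition state and N2-C4 with a bond order of 0.31. On average the two forming bonds stand at 21% of their change in bond order. Comparing the two, N2-C4 and N1-C5 are about equally far along at the transition state, and the calculation adds a synchronicity of 0.93 at the transition state.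

The drawn triple bond C5-C4 and the two links in the nitrogen chain take part as well. What has become of them at this point? The calculation has N1-N6 with a bond order of 1.43 at the transition state, N6-N2 with a bond order of 2.13 and C5-C4 with a bond order of 2.52.

Where does this point lie between the two ends, and how does the change run? This is an early transition state, and along the path the bonds change in one stage.

How high is the climb? What follows is electronic energy at ωB97M-V/def2-TZVP on geometries from B3LYP-D3(BJ)/def2-SVP in the gas phase, with each barrier counted from the complex of the two partners, wherever nothing else is named. The climb to the saddle point comes out as a barrier of 24.2 kcal/mol above the complex of the two partners, in electronic energy at ωB97M-V/def2-TZVP//B3LYP-D3(BJ)/def2-SVP in the gas phase.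

Where does the step end? The calculation closes the path with a reaction energy that comes to -69.7 kcal/mol between the minima at the two ends of the path, in electronic energy at ωB97M-V/def2-TZVP//B3LYP-D3(BJ)/def2-SVP in the gas phase.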